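You can read the groups at the reacting atoms straight off `C[C@@H]1[C@@H](C=O)[C@@H:3]2[N:4]=[N:5][C@H:2]1[CH:7]=[N:1]2>>C[C@@H]1[C@@H](C=O)[CH:3]=[N:1][CH:7]=[CH:2]1.[N:5]#[N:4]`: C3 and C2 each carry one hydrogen, the ring carbon next to C3 bears the formyl group, and the ring carbon next to C2 bears the methyl group. The step drawn here, read from left to right, is a retro-Diels-Alder loss of dinitrogen from the bicyclic adduct of an azine and an alkene. What does the reactant look like? You have a bicycle whose bridgeheads, C3 and C2, are joined by three bridges of two atoms each: N4 and N5, double-bonded to each other; N1 and C7, also double-bonded to each other; and the two carbons bearing the formyl and methyl groups. Which bonds have to change? C2-N5 breaks and N4-C3 breaks, which releases N4 and N5 as dinitrogen, and N5-N4 rises to a triple bond. In the ring, C3-N1 rises to a double bond, N1-C7 drops to a single bond, and C2-C7 rises to a double bond. What is new in the product? You now have a single six-membered ring containing one nitrogen, N1, and C3, C7 and C2 each bear one hydrogen. On geometries from B3LYP-D3(BJ)/def2-SVP throughout: electronic energies in the gas phase, with barriers from the reactant at its lowest located minimum. Between B3LYP-D3(BJ)/def2-SVP and B3LYP-D3(BJ)/def2-TZVP this step's barrier moves by -1.2 kcal/mol: from 8.0 kcal/mol to 6.8 kcal/mol. In its class, 376 steps computed alike, the same change comes to -1.3 kcal/mol in the median and to between -1.5 kcal/mol and -1.1 kcal/mol in eight of ten: this step lies inside that span. The rule to carry over to a next step of this class computed alike: barrier at B3LYP-D3(BJ)/def2-SVP plus the class's median gives the barrier at B3LYP-D3(BJ)/def2-TZVP, within 0.2 kcal/mol for eight of ten or more of the steps counted. Two distances for this step: 1.2 kcal/mol between its barriers at B3LYP-D3(BJ)/def2-SVP and at B3LYP-D3(BJ)/def2-TZVP as they stand, 0.1 kcal/mol once the median is added (6.7 kcal/mol): the latter is within the allowance. This step belongs to the 376 steps counted.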